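`C[C:3]#[CH:9].C1CCC([S:7][OH:2])C1>>C[C:3](=[CH2:9])[S@:7](C1CCCC1)=[O:2]`

`C[C:3]#[CH:9].Brc1ccc([S:7][OH:2])cc1>>C[C:3](=[CH2:9])[S@@:7](c1ccc(Br)cc1)=[O:2]`

Read from left to right, both reactions drawn here are of one class: each is a syn addition of a sulfenic acid to an alkyne over five centres, giving the vinyl sulfoxide.

Both reactions start from the same alkyne, propyne, with its methyl group on C3 and its terminal hydrogen on C9. The partner brings the same reacting unit in both: S7 bonded to O2, and O2 bonded to H2. In each reaction C9-H2 forms, C3-S7 forms and O2-H2 breaks. C9-C3 is a triple bond in the alkyne and a double bond in the product, and S7-O2 goes from a single bond to a double bond. The one group that differs is the group on S7, and S7 is itself an atom that gains a bond. The cyclopentyl member has a saturated ring of five carbons there. One carbon of that ring is bonded to S7. The 4-bromophenyl member has a benzene ring there. One ring carbon is bonded to S7, and the bromine stands on the ring carbon directly across from it, further off from the reacting atoms. The products are vinyl sulfoxides. In each, C3 carries the methyl group and S7, C9 is a methylene end holding the former H2, and O2 stays on S7 as the sulfoxide oxygen.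

Both members' barriers are counted from the separated molecules; at 1.0 kcal/mol or less a gap counts as too close to call; the numbers compared are electronic energies in the gas phase; one set of geometries, from B3LYP-D3(BJ)/def2-SVP, serves both levels. For the cyclopentyl member the barrier at B3LYP-D3(BJ)/def2-SVP is 7.5 kcal/mol, for the 4-bromophenyl member it is 7.0 kcal/mol: the two lie 0.5 kcal/mol apart, too close to call. At B3LYP-D3(BJ)/def2-TZVP one finds a barrier of 9.3 kcal/mol for the cyclopentyl member and of 8.2 kcal/mol for the 4-bromophenyl member: the two lie 1.1 kcal/mol apart, and the 4-bromophenyl member has the lower barrier. The barriers move by +1.8 kcal/mol for the cyclopentyl member and by +1.2 kcal/mol for the 4-bromophenyl member between B3LYP-D3(BJ)/def2-SVP and B3LYP-D3(BJ)/def2-TZVP: the gap (the 4-bromophenyl member's barrier less the cyclopentyl member's) goes from -0.5 kcal/mol to -1.1 kcal/mol and so moves by 0.6 kcal/mol. With 274 pairs of 197 reactions of this class counted, 1.8 kcal/mol is the median size of a barrier's move and 0.4 kcal/mol that of a gap's; eight of ten gaps move by 0.8 kcal/mol or less; of the 119 pairs whose gap is called at B3LYP-D3(BJ)/def2-SVP, the order at B3LYP-D3(BJ)/def2-TZVP is the same in 102, the reverse in none and too close to call in 17; the count takes in this pair too. With a further pair of the class in view, the gap at B3LYP-D3(BJ)/def2-TZVP is usually found within 0.8 kcal/mol of the gap at B3LYP-D3(BJ)/def2-SVP; a single barrier is another matter: its median move, 1.8 kcal/mol, is at least twice the gap's, 0.4 kcal/mol; how true either level is lies outside these numbers. With 0.6 kcal/mol, the move of this pair's gap lies within the allowance of 0.8 kcal/mol; at B3LYP-D3(BJ)/def2-SVP the two are too close to call; at B3LYP-D3(BJ)/def2-TZVP the 4-bromophenyl member has the lower barrier.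

How often such an estimate holds was counted on some computed cases of the class; for further cases it may hold less often.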